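`CC(=O)[C:9]1=[C:6](C)[C:5](=O)[C:7](=[O:2])[O:10]1`

What stays the same, first. Both molecules carry a five-membered ring with a methyl group and two neighbouring carbonyl groups, and both give off carbon monoxide from that ring. The atoms that react are the same in both. O10-C7 breaks. C7-C5 breaks. C7 departs with its oxygen. O10-C9 rises to a double bond, C5-C6 rises to a double bond, C7-O2 rises to a triple bond, and C6-C9 drops to a single bond. For the acetyl member I write the step out as `CC(=O)[C:9]1=[C:6](C)[C:5](=O)[C:7](=[O:2])[O:10]1>>CC(=O)[C:9]([C:6](C)=[C:5]=O)=[O:10].[C-:7]#[O+:2]`.

One thing differs: the group on C9. The acetyl member starts from `CC(=O)[C:9]1=[C:6](C)[C:5](=O)[C:7](=[O:2])[O:10]1`, and the acetoxy member starts from `CC(=O)O[C:9]1=[C:6](C)[C:5](=[O:1])[C:7](=[O:2])[O:10]1`. I locate that group now. C9 keeps both of its ring neighbours. C9 is bonded to O10, and O10 is the atom whose bond to C7 breaks. The group therefore stands next to a breaking bond, and on neither of the two atoms of that bond. The open-chain products keep it on C9: `CC(=O)C(=O)C(C)=C=O` and `CC(=O)OC(=O)C(C)=C=O`.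

What does the swap do to the barrier? Does it reach both breaking bonds alike? Where does each step end? I begin with the barrier. Unless something else is named, an energy here is an electronic energy at ωB97M-V/def2-TZVP on geometries from B3LYP-D3(BJ)/def2-SVP in the gas phase, and a barrier is counted from the minimum at the reactant end of the path. In the calculation, going from the acetoxy member to the acetyl member raises the barrier in electronic energy above the minimum at the reactant end of the path at ωB97M-V/def2-TZVP//B3LYP-D3(BJ)/def2-SVP in the gas phase by 9.8 kcal/mol, from 22.6 kcal/mol to 32.4 kcal/mol.

Now I look inside each transition state, one bond at a time. Charges are IAO charges and bond orders are Wiberg bond orders in the IAO basis, at B3LYP-D3(BJ)/def2-SVP.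

I take O10-C7 up now, the bond that starts at the neighbour of C9. How does it compare across the pair? The two members are about the same in the O10-C7 distance and the charge on O10, all at the transition state.

I turn to C7-C5, the other bond to the departing carbon. How long is it in each member? C7-C5 at the transition state of the acetoxy member, 2.00 Å, is shorter than that bond at the transition state of the acetyl member, 2.12 Å.

Which of the two breaking bonds has come further within each structure? For the acetyl group, O10-C7 is further along than C7-C5 at the transition state of the acetyl member. For the acetoxy group, O10-C7 is further along than C7-C5 at the transition state of the acetoxy member.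

Next come the two carbons of that second bond. What charge does the departing carbon carry? The charge on C7 at the transition state of the acetyl member, 0.26 e, is more negative than that at the transition state of the acetoxy member, 0.31 e. And the ring carbon it leaves behind? The charge on C5 at the transition state of the acetoxy member, 0.40 e, is more negative than that at the transition state of the acetyl member, 0.43 e.

Where on the path do these structures sit? The transition state is late in both members.

Now the far end of the path. Where does each step finish? The calculation has it that the reaction energy in electronic energy between the minima at the two ends of the path at ωB97M-V/def2-TZVP//B3LYP-D3(BJ)/def2-SVP in the gas phase for the acetoxy member, 6.1 kcal/mol, is lower than that for the acetyl member, 15.0 kcal/mol.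

I have one question left. Does the barrier go along with the C7-C5 distance at the transition state in this pair?

In this pair the lower barrier in electronic energy above the minimum at the reactant end of the path at ωB97M-V/def2-TZVP//B3LYP-D3(BJ)/def2-SVP in the gas phase goes with the shorter C7-C5 distance at the transition state.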